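`O=[c:9]1[o:3][c:6](-c2ccccc2)[n:5][n:2]1-c1cccc(Cl)c1`

The reactant carries a phenyl group on C6 and a chlorophenyl group on N2, with the chlorine meta to the aryl carbon bonded to N2, and C9 bears an exocyclic carbonyl oxygen: `O=[c:9]1[o:3][c:6](-c2ccccc2)[n:5][n:2]1-c1cccc(Cl)c1>>O=[C:9]=[O:3].Clc1cccc([N-:2][N+:5]#[C:6]c2ccccc2)c1`. As drawn, from left to right, this step is a loss of carbon dioxide from a 1,3,4-oxadiazol-2(3H)-one to a nitrile imine. The five-membered ring of the reactant runs C9, O3, C6, N5, N2 and closes through the bond from N2 to C9. O3 links the two ring carbons, C9 and C6. N5 carries no substituent and stands between C6 and N2, so both ring nitrogens lie on the side of the ring opposite O3. Two ring bonds break in this step, C6-O3 and N2-C9, and these two bonds share no atom. The ring opens at both places, and C9 and O3 depart as one unit with the exocyclic oxygen. One product is carbon dioxide: C9 now bears two oxygens, O3 and the exocyclic one, and C9-O3 rises to a double bond. The other product is an open chain of N2, N5 and C6. C6-N5 is drawn in it as a triple bond, and the phenyl group is the one substituent on C6. N5 bears a formal positive charge and N2 a formal negative charge, and the chlorophenyl group stays on N2. The nitrogen-nitrogen bond is drawn single on both sides of the arrow. One molecule stands on the left of the arrow and two on the right. On geometries from B3LYP-D3(BJ)/def2-SVP throughout: electronic energies in the gas phase, with barriers from the reactant at its lowest located minimum. 53.2 kcal/mol at B3LYP-D3(BJ)/def2-SVP, 50.4 kcal/mol at B3LYP-D3(BJ)/def2-TZVP: this step's barrier moves by -2.8 kcal/mol between the two. Among the 35 steps of its class computed alike the median move is -2.8 kcal/mol; between -3.3 kcal/mol and -2.5 kcal/mol lie eight of ten: this step lies inside that span. A next step of this class computed alike: its barrier at B3LYP-D3(BJ)/def2-SVP plus the class's median, give or take 0.5 kcal/mol, is what to expect at B3LYP-D3(BJ)/def2-TZVP: it held in eight of ten or more of these steps. For this step too the sum came within the allowance: 50.4 kcal/mol, 0.0 kcal/mol from its barrier at B3LYP-D3(BJ)/def2-TZVP. With the geometries unchanged, a better level, ωB97M-V/def2-TZVP, gives this step a barrier of 60.0 kcal/mol.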